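`Clc1ccccc1[C:5]([CH:6]=[C:2]=[O:4])=[O:10].C[C:9]#[C:8]C`

On the ketene side, C2 carries the oxygen O4 and is joined to C6, a carbon that bears one hydrogen. C6 is bonded in turn to C5, which carries the carbonyl oxygen O10 and a chlorophenyl ring. On the alkyne side, C8 and C9 are joined by the triple bond and each bears a methyl group. The step is drawn as `Clc1ccccc1[C:5]([CH:6]=[C:2]=[O:4])=[O:10].C[C:9]#[C:8]C>>C[c:9]1[o:10][c:5](-c2ccccc2Cl)[cH:6][c:2](=[O:4])[c:8]1C`. The new bonds O10-C9 and C2-C8 form, so a ring closes through O10, C5, C6, C2, C8 and C9, and O4 stays on C2. The step drawn here, read from left to right, is a [4+2] cycloaddition of an alpha-oxoketene with an alkyne to a 4H-pyran-4-one.

The forecaster reasoned that the ketene carbon C2 should be strongly electrophilic and that the alkyne carbon C8 would attack it first. It argued that O10 should be a weak nucleophile toward C9 and would have little incentive to bond until charge had built at C9. The forecaster expected one transition state and a path in two stages, with the ring closing in the second stage. The forecaster thought that the barrier should be set by two things: a reactive ketene unit and an alkyne that would be a poorer partner than an alkene. The forecaster concluded that this transition state should be central on the path.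

What follows is electronic energy at B3LYP-D3(BJ)/def2-SVP in the gas phase wherever nothing else is named, with each barrier counted from the complex of the two partners. Charges are IAO charges and bond orders are Wiberg bond orders in the IAO basis. Where does the transition state lie? The transition state lies at 35% of the stretch of the path in which the bonds change. As for its position, the blind forecast that the transition state would be central does not hold: judged by how far the bond changes have come, the transition state is early. The bonds to read at that point are C2-C8 and O10-C9. 35% into the stretch of the path in which the bonds change, the electronic energy at B3LYP-D3(BJ)/def2-SVP in the gas phase stands at 20.6 kcal/mol above the complex of the two partners; O10-C9 is 2.39 Å long (bond order 0.11), C2-C8 is 1.86 Å long (0.49). The calculation gives a barrier of 20.6 kcal/mol in electronic energy above the complex of the two partners at B3LYP-D3(BJ)/def2-SVP in the gas phase. Beside it stands a barrier of 25.1 kcal/mol in electronic energy above the complex of the two partners at ωB97M-V/def2-TZVP//B3LYP-D3(BJ)/def2-SVP in the gas phase. On the height of the climb, the blind forecast of 22.0 kcal/mol for the barrier in electronic energy above the complex of the two partners at B3LYP-D3(BJ)/def2-SVP in the gas phase came out 1.4 kcal/mol too high, which counts as a hit.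

Do the bonds change together or one after the other? The blind forecast that C2-C8 would change before O10-C9 along the path holds: along the path C2-C8 changes before O10-C9. C2-C8 reaches half of its change at 38% of the stretch of the path in which the bonds change, and O10-C9 reaches half of its change at 68% of that stretch. The blind forecast that the path would run in two stages does not hold: along the path the bonds change in one stage.

Once more C2-C8 and O10-C9 are the bonds to read. 100% into the stretch of the path in which the bonds change, the electronic energy at B3LYP-D3(BJ)/def2-SVP in the gas phase stands at 19.3 kcal/mol below the complex of the two partners; O10-C9 is 1.46 Å long (bond order 0.98), C2-C8 is 1.49 Å long (1.01). The point at 100% of that stretch is not the path's end: its energy stands 34.4 kcal/mol above the minimum at the product end of the path. The step as drawn has a -53.7 kcal/mol reaction energy in electronic energy between the minima at the two ends of the path at B3LYP-D3(BJ)/def2-SVP in the gas phase.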